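How high is the barrier when one ring of this molecule turns past the other? Turn to the drawing: `[c:2]1([Cl:7])[c:4]([c:1](ccc1)[Cl:3])-[c:9]1[n:5]nc2sc(-c3cnccc3)[n:6][n:8]21`. The moving part is C4-C9, the bond joining the ring that carries two chlorines to the five-membered ring of the fused bicycle. No bond forms or breaks: this is a rotation about the bond between two aromatic rings, through the flat form. What sits beside that bond? Next to the axis, N8 belongs to a fused ring, N5 is bare, C2 bears a chlorine and C1 bears a chlorine. Which atoms meet when the rings share a plane? In the flat form C2 lines up with N5, and C1 with N8. The origin of structures and energies is OrbMol v2 (a neural network potential).

The forecaster saw that chlorine on both ortho positions forced both chlorines into the plane at every passage, Cl7 against the lone pair of N5, and Cl3 against N8 and, beyond it, N6. The forecaster still judged the clash milder than in a fully ortho-substituted biaryl, as the heterocyclic side had no ortho hydrogens, the exterior angles of a five-membered ring splayed its neighbours away, and the ring fusion pulled N6 back. Chlorine against nitrogen well inside contact distance nevertheless looked costly, both sterically and electrostatically, as electron-rich chlorines faced lone pairs. Opening the exocyclic angles and buckling the rings a little seemed to offer partial relief. Conjugation appeared too weak to hold the rings in one plane, yet enough to keep the start short of perpendicular, leaving a strongly twisted minimum. The barrier was taken as the energy of the planar form, moderately high but not locking, with the pyridine and sulfur end left as spectators.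

How far does the ring turn? The twist about C4-C9 is about 70° at the start, 1° in the transition structure and about 75° at the end. And the forecast? On the twist at the start the forecaster gave 67°, which is about 3° too narrow. What happens to the exocyclic angle? The angle C4-C9-N8 is 124° at the start, 134° at the saddle and 124° at the end. And the axis itself? C4-C9 is 1.49 Å in the transition state, against 1.47 Å at the start and 1.47 Å at the end. Which dihedral angle marks the passage? The dihedral angle C2-C4-C9-N8 measures 180° at the saddle. How near do the chlorines come to the ring nitrogens? At the transition state, where C2 meets N5, Cl7···N5 is down to 2.75 Å. On the edge where C1 faces N8, the closest contact at the transition state is Cl3···N6 at 2.81 Å.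

What does the climb cost? The measure is gas-phase electronic energy, from the first minimum, unless said otherwise. The path crosses a saddle point 17.7 kcal/mol above the start in electronic energy and carries 18.1 kcal/mol as the free energy of activation at 298 K (low modes treated after Grimme). The path was traced from one initial conformer. How far off was the forecast? The guess for the barrier in electronic energy, 14.5 kcal/mol, lay 3.2 kcal/mol too low. The potential mimics ωB97M-V/def2-TZVPD. Do the two ends differ? End minus start is 0.0 kcal/mol in electronic energy, too little to call one the lower. In free energy at 298 K, the end minus the start is -0.1 kcal/mol. And the other sense of turning? One ring is symmetric about the axis in the drawing, so a turn in the opposite sense brings equivalent atoms together; it was not computed.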